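`COC(=O)[N-:5][N+:3](C)=[CH2:8].C[CH:9]=[CH2:1]`

What happens to C8-C1, N5-C9, C8-N3 and C1-C9 in `COC(=O)[N-:5][N+:3](C)=[CH2:8].C[CH:9]=[CH2:1]>>COC(=O)[N:5]1[N:3](C)[CH2:8][CH2:1][C@H:9]1C`, and what barrier does this step have? As drawn, from left to right, this step is a 1,3-dipolar cycloaddition of an azomethine imine to an alkene.

The azomethine imine `[CH2:8]=[N+:3](C)[N-:5]C(=O)OC` has a chain of three reacting atoms: C8, N3 and N5. C8 is a methylene end, doubly bonded to N3. N3 carries the formal positive charge and a methyl group. N5 carries the formal negative charge and a methoxycarbonyl group, bonded through its carbonyl carbon. The alkene `[CH2:1]=[CH:9]C` is propene. Its double bond joins C1, a methylene end with two hydrogens, to C9, which bears one hydrogen and a methyl group.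

Two bonds form, each between one end of the three-atom chain and one end of the alkene. C8-C1 joins the two methylene ends. N5-C9 joins the nitrogen that bears the ester group to the alkene carbon that bears the methyl group. In the same step C8-N3 drops to a single bond, and C1-C9 drops to a single bond. No bond breaks outright, and the bond between the two nitrogens stays in place. The transition state of this step has the exo shape.

The product `COC(=O)[N:5]1[C@H:9](C)[CH2:1][CH2:8][N:3]1C` holds a new five-membered ring of N5, N3, C8, C1 and C9, and its two nitrogens are formally neutral. In that ring N5 bears the ester group, N3 bears its methyl group, and C9 is a stereocentre with a hydrogen and a methyl group, its configuration as drawn.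

Both barriers are electronic energies in the gas phase, counted from the complex of the two partners, on geometries from B3LYP-D3(BJ)/def2-SVP. From the separated molecules this step's barrier at B3LYP-D3(BJ)/def2-SVP reads -0.7 kcal/mol: the minus sign means that the saddle point lies below them; they first bind to a complex 6.8 kcal/mol below them, and from that complex the barriers here are counted. One caution: in a basis of this size each partner borrows the other's basis functions once the two are close, which lowers the complex and the transition state by a few kcal/mol against the separated molecules (basis-set superposition). +3.7 kcal/mol: by so much this step's barrier moves from B3LYP-D3(BJ)/def2-SVP, 6.1 kcal/mol, to ωB97M-V/def2-TZVP, 9.8 kcal/mol. In its class, 133 steps computed alike, the same change comes to +3.7 kcal/mol in the median and to between +2.5 kcal/mol and +4.4 kcal/mol in eight of ten: this step lies inside that span. The barrier at B3LYP-D3(BJ)/def2-SVP with the class's median added came within 1.2 kcal/mol of the barrier at ωB97M-V/def2-TZVP in eight of ten or more of these steps: allow for as much on a next step of the class. On this step itself 6.1 kcal/mol with the median added gives 9.8 kcal/mol, 0.0 kcal/mol from the 9.8 kcal/mol at ωB97M-V/def2-TZVP: within that allowance; taken as it is, the barrier at B3LYP-D3(BJ)/def2-SVP misses that at ωB97M-V/def2-TZVP by 3.7 kcal/mol; this step is one of the 133 steps counted.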